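`FC(F)(F)[C:5]([O:3][C@H:2](c1ccc(Br)cc1)[CH:9]=[CH2:7])=[NH:1]`

The ring of atoms in which the bonds change runs from N1 through C5, O3, C2 and C9 to C7, six atoms in all, in this step: `FC(F)(F)[C:5]([O:3][C@H:2](c1ccc(Br)cc1)[CH:9]=[CH2:7])=[NH:1]>>FC(F)(F)[C:5](=[O:3])[NH:1][CH2:7]/[CH:9]=[CH:2]\c1ccc(Br)cc1`.

As drawn, from left to right, this step is a [3,3]-sigmatropic rearrangement of an allylic imidate to an amide (the Overman type).

What must change inside that ring? N1-C7 forms and O3-C2 breaks. C5-O3 rises to a double bond and N1-C5 drops to a single bond; on the other side of the ring, C2-C9 rises to a double bond and C9-C7 drops to a single bond. C5 carries the trifluoromethyl group on both sides of the arrow. C2 carries the bromophenyl ring on both sides too, as a stereocentre in the reactant and as an alkene carbon in the product. The product is drawn with C7 and that ring on the same side of C2-C9.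

What shape does the ring take on the way? At the saddle point the six atoms lie roughly as in the chair form of cyclohexane, not as in its boat form.

How high is the barrier of this step? The answer needs its terms. The level is ωB97M-V/def2-TZVP//B3LYP-D3(BJ)/def2-SVP in the gas phase, the energies are given in electronic energy and a barrier is counted from the reactant at its lowest located minimum, unless something else is named. On those terms the step faces a 36.0 kcal/mol barrier in electronic energy above the reactant at its lowest located minimum at ωB97M-V/def2-TZVP//B3LYP-D3(BJ)/def2-SVP in the gas phase.

From where else can that climb be counted? One molecule enters the step, so the count has no separated partners to start from. The path itself opens at a minimum of the reactant, and that minimum is a starting point of its own. Counted from there, the step shows a 35.8 kcal/mol barrier in electronic energy above the minimum at the reactant end of the path at ωB97M-V/def2-TZVP//B3LYP-D3(BJ)/def2-SVP in the gas phase.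

What happens to the barrier when the geometries stay and the level of theory changes? The barrier in electronic energy above the reactant at its lowest located minimum in the gas phase, always with the saddle point and the minima on both sides as optimised at B3LYP-D3(BJ)/def2-SVP, comes to 29.3 kcal/mol at B3LYP-D3(BJ)/def2-SVP, 28.4 kcal/mol at B3LYP-D3(BJ)/def2-TZVP, 37.6 kcal/mol at M06-2X/def2-TZVP and 36.0 kcal/mol at ωB97M-V/def2-TZVP.

How does each of the other levels stand against the level of the geometry? Take the two cases in turn. Set against B3LYP-D3(BJ)/def2-SVP, B3LYP-D3(BJ)/def2-TZVP//B3LYP-D3(BJ)/def2-SVP moves the barrier, counted from the reactant at its lowest located minimum, by 0.9 kcal/mol: the two values count as about the same; both barriers are in electronic energy in the gas phase. The second case reads differently. Set against B3LYP-D3(BJ)/def2-SVP, M06-2X/def2-TZVP//B3LYP-D3(BJ)/def2-SVP raises the barrier, counted from the reactant at its lowest located minimum, by 8.3 kcal/mol; both barriers are in electronic energy in the gas phase.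

Where does the step lead, from the imidate to the amide? The step has a reaction energy of -17.7 kcal/mol in electronic energy between the minima at the two ends of the path at ωB97M-V/def2-TZVP//B3LYP-D3(BJ)/def2-SVP in the gas phase. The same two minima have a reaction energy of -21.9 kcal/mol in electronic energy between the minima at the two ends of the path at B3LYP-D3(BJ)/def2-SVP in the gas phase.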